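How high is the barrier on this step? Hold that question for a moment and turn to the drawing.

`[Au+:3]<-1(<-[P:4](c2ccccc2)(C)C)<-[C:2](#[C:1]1C)c1cc(N2CCC(C)CC2)c(C(=O)c2ccc(c(c2)Cl)Cl)cc1[NH2:5]>>[Au:3]([C:2]1=[C:1]([NH2+:5]c2cc(C(=O)c3cc(c(Cl)cc3)Cl)c(cc12)N1CCC(CC1)C)C)<-[P:4](C)(C)c1ccccc1`

Both geometries and energies are those of a neural network potential named OrbMol v2. Now read the start. What sits on the metal? The ligands of Au3 at the start include dimethylphenylphosphine, and beside that ligand gold holds the alkyne C2-C1 side-on. Look at the ends of that alkyne: C1 bears a methyl group, and C2 bears a benzene ring. That ring carries an amino group, N5, on the carbon next to the one bonded to C2. Further round the same ring you find a piperidine ring, bonded through its nitrogen and carrying a methyl group, and then a ketone that links to a dichlorophenyl ring.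

What happens here is the attack of an ortho heteroatom on an aryl alkyne bound to gold. Which atoms move? As the drawing has it, C1-N5 forms while Au3-C1 breaks. Now read the end of the drawing. A five-membered ring holds N5, C1, C2 and two carbons of the benzene ring, gold is bonded to C2 and P4, and N5 carries two hydrogens and a plus sign. What about the charge overall? The complex holds one positive charge overall, with no counterion.

The drawing leaves the shape open, and you can put that as questions. How far apart are C1 and N5 along the way? C1-N5 runs from 2.36 Å at the saddle point to 1.52 Å at the end. How does the gold let go of C1? Au3-C1 runs from 2.30 Å through 2.72 Å at the transition state to 3.06 Å. At the start Au3-C2 is 2.30 Å, at the saddle point 2.11 Å, at the end 2.07 Å. What does the alkyne do meanwhile? C2-C1 passes from 1.23 Å through 1.25 Å in the transition state to 1.33 Å. The angle Au3-C2-C1 reads 105° at the saddle point, against 74° at the start and 127° at the end. And what about the phosphine? At the start Au3-P4 is 2.29 Å, at the transition state 2.30 Å, at the end 2.31 Å, and the angle P4-Au3-C2 is 175° in the transition state and 178° at the end.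

Now for the energies.

OrbMol v2 was fitted to ωB97M-V/def2-TZVPD, and a small network taught at that level on like steps corrected the electronic energies. Zero-point energy is left out of the electronic energies. Numbers mean gas-phase electronic energy, measured from the starting form. The path passes through a saddle point 13.4 kcal/mol above the start. The path began from a single starting conformer. The end lies 9.4 kcal/mol below the start, which leaves 22.8 kcal/mol for the reverse step.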